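`C[C:3](C)([CH:1]=O)[C:8](C)(N)[CH3:7]`

Note to self on this one. Around the reacting atoms, as drawn: C3 is a quaternary carbon with two methyl groups, the formyl carbon C1 and its neighbour C8. C8 is quaternary too, carrying an amino group, a methyl group, a second methyl carbon labelled C7, and C3. C1 holds the aldehyde oxygen and one hydrogen, and C7 is bonded to C8 alone among the heavy atoms. Neither C3 nor C8 has a hydrogen. The whole reaction is `C[C:3](C)([CH:1]=O)[C:8](C)(N)[CH3:7]>>C[C:3](C)=[C:8](C)N.O=[CH:1][CH3:7]`. Steps of two public data sets, computed anew, with the same pattern of forming, breaking and order-changing bonds between the same elements make up its class.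

The single reactant, the amino aldehyde `C[C:8]([CH3:7])(N)[C:3](C)(C)[CH:1]=O`, splits into two molecules, the enamine `C[C:3](C)=[C:8](C)N` and acetaldehyde `[CH3:7][CH:1]=O`. Four bonds change in this step. C8-C7 breaks, which takes the methyl carbon C7 off C8. C7-C1 forms, which puts that methyl carbon on the formyl carbon. C3-C1 breaks, which detaches C1 from its quaternary neighbour. C8-C3 rises to a double bond. The nitrogen and the oxygen keep their bonds as drawn, and every hydrogen stays on its carbon or nitrogen. What is new in the enamine is the double bond between C3, which now bears just its two methyl groups, and C8, which now bears its methyl and amino groups. What is new in acetaldehyde is the C7-C1 bond, with C1 now bearing a methyl group in place of C3. At the saddle point the reacting atoms C1, C3, C8 and C7 form a ring of four atoms.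

On geometries from B3LYP-D3(BJ)/def2-SVP throughout: electronic energies in the gas phase, with barriers from the minimum at the reactant end of the path. This step's barrier is 65.3 kcal/mol at M06-2X/def2-TZVP and 65.3 kcal/mol at ωB97M-V/def2-TZVP: it moves by 0.0 kcal/mol. Over 413 steps of the class, computed alike, that change has a median of +0.6 kcal/mol; its middle eight tenths run from -0.9 kcal/mol to +1.7 kcal/mol: this step lies inside that span. In eight of ten or more of these steps the class's median, added to the barrier at M06-2X/def2-TZVP, gave the barrier at ωB97M-V/def2-TZVP to within 1.5 kcal/mol: on a next step of the class computed alike allow for that much. For this step too the sum came within the allowance: 65.9 kcal/mol, 0.6 kcal/mol from its barrier at ωB97M-V/def2-TZVP; with nothing added the two barriers lie 0.0 kcal/mol apart; this step is one of the 413 steps counted.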